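Question: in `COC(=O)[C:1](C#N)=[N+:4]=[N-:2].C[Se][CH:8]=[CH2:9]>>COC(=O)[C@@:1]1(C#N)[N:4]=[N:2][CH2:9][C@H:8]1[Se]C`, which of the two new ring bonds has come furthest in bond order at the transition state, the carbon-carbon bond from the diazo carbon to the selenium-bearing vinyl carbon, or the nitrogen-carbon bond from the terminal diazo nitrogen to the vinyl methylene end?

Answer: the first reactant, `COC(=O)[C:1](C#N)=[N+:4]=[N-:2]`, is a diazo compound whose diazo carbon holds a methyl ester group and a cyano group. The second, `C[Se][CH:8]=[CH2:9]`, is a vinyl group joined to a methylseleno group. The product `COC(=O)[C@@:1]1(C#N)[N:4]=[N:2][CH2:9][C@H:8]1[Se]C` is a ring of five atoms. Two bonds form: C1-C8 and N2-C9. In the calculation, at the reactant end of the path the two partners lie side by side in one complex.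

Reactant end of the path, transition state, product end: in that order, the Wiberg orders (IAO basis, at B3LYP-D3(BJ)/def2-SVP) of the bonds that change: C1-C8 0.00, 0.30, 0.94; N2-C9 0.00, 0.47, 1.00; C1-N4 1.28, 1.12, 0.92; C8-C9 1.92, 1.45, 0.99; N4-N2 2.48, 2.25, 1.98. N2-C9 joins the outer diazo nitrogen to the unsubstituted vinyl carbon, and C1-C8 joins the two substituted carbons; at the transition state N2-C9, which forms, has gone through 47% of its change in bond order, the most among the bonds that form or break, and C1-C8, which forms, through 32%, the least. The synchronicity at the transition state is 0.80: it is counted only over the bonds that form or break (C1-C8 and N2-C9), not over those that only change their order, and 1 would mean that all of them have gone through the same share of their change in bond order.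

Atom by atom, the IAO charge, at B3LYP-D3(BJ)/def2-SVP, in e at the reactant end of the path, the transition state, the product end: C1 -0.14, -0.09, 0.01; N4 0.27, 0.09, -0.09; N2 -0.01, -0.02, -0.08; C8 -0.27, -0.27, -0.23; C9 -0.33, -0.28, -0.18. N4 is the central nitrogen of the diazo group, drawn with the formal positive charge and placed between C1 and N2; the largest shift toward negative charge among the labelled atoms on the way to the transition state is N4's: 0.18 e. Of the whole shift in charge on the labelled atoms the larger part lies after the transition state. Reactant end of the path, transition state, product end: in that order, the sum of the Wiberg orders of the changing bonds that end at one atom: N4 (C1-N4 and N4-N2): 3.76, 3.37, 2.90, the transition state's neither the lowest nor the highest of the three by as much as 0.10.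

For the ring closure between the diazo group and the vinyl group the calculation gives a barrier of 20.6 kcal/mol in electronic energy above the separated molecules at ωB97M-V/def2-TZVP//B3LYP-D3(BJ)/def2-SVP in the gas phase.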